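`O=[C:3]1[CH2:2][CH2:6][C@@H:5]1c1ccncc1`

Start with the bonds that have to be made and broken, C2-C6, C5-C3, C2-C3 and C6-C5, in this reaction: `O=[C:3]1[CH2:2][CH2:6][C@@H:5]1c1ccncc1>>O=[C:3]=[CH2:2].c1cc([CH:5]=[CH2:6])ccn1`. The step drawn here, read from left to right, is a [2+2] cycloreversion of a cyclobutanone to a ketene and an alkene. What is the reactant? You have a four-membered ring of carbons, joined C3 to C2, C2 to C6, C6 to C5 and C5 back to C3. C3 is the carbonyl carbon and bears the oxygen. C2 and C6 are methylene carbons, each with two hydrogens. C5 bears one hydrogen and a pyridine ring, attached through the ring carbon opposite the ring nitrogen, and it is the one stereocentre of the molecule as drawn. Which bonds go? C2-C6 breaks, and C5-C3 breaks. These two lie opposite each other in the four-membered ring, and each of the four ring atoms loses one ring bond. What becomes of the other two ring bonds? C2-C3 rises to a double bond, and C6-C5 rises to a double bond. Does a link appear between atoms that were apart? None does: each double bond stands where a single bond already stood, and every hydrogen stays on its carbon. What you hold at the end is two molecules, with C2 a methylene end of the ketene and C6 a methylene end of the alkene, whose C5 keeps its hydrogen and the pyridine ring and is a stereocentre no longer. The pyridine ring and the oxygen on C3 stay as drawn. Both barriers are electronic energies in the gas phase, counted from the reactant at its lowest located minimum, on geometries from B3LYP-D3(BJ)/def2-SVP. 53.0 kcal/mol at B3LYP-D3(BJ)/def2-SVP, 57.2 kcal/mol at ωB97M-V/def2-TZVP: this step's barrier moves by +4.2 kcal/mol between the two. The 44 steps of its class computed alike show +5.5 kcal/mol in the median for that change, eight of ten between +4.0 kcal/mol and +8.9 kcal/mol: this step lies inside that span. For a next step of this class computed alike: add the class's median to the barrier at B3LYP-D3(BJ)/def2-SVP and allow for 3.4 kcal/mol: in eight of ten or more of these steps the sum lay that near the barrier at ωB97M-V/def2-TZVP. On this step itself 53.0 kcal/mol with the median added gives 58.5 kcal/mol, 1.3 kcal/mol from the 57.2 kcal/mol at ωB97M-V/def2-TZVP: within that allowance; taken as it is, the barrier at B3LYP-D3(BJ)/def2-SVP misses that at ωB97M-V/def2-TZVP by 4.2 kcal/mol; this step is one of the 44 steps counted.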